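`CCC[C@:4]1(c2ccccc2)[CH2:5][C:9](=O)[O:2]1`

Which of the bonds C5-C9, C4-O2, C5-C4 and O2-C9 have to break, and which have to gain a second bond, in `CCC[C@:4]1(c2ccccc2)[CH2:5][C:9](=O)[O:2]1>>CCC[C:4](c1ccccc1)=[CH2:5].O=[C:9]=[O:2]`? The step drawn here, read from left to right, is a loss of carbon dioxide from a beta-lactone ([2+2] cycloreversion to an alkene).

What is the reactant? It is `CCC[C@:4]1(c2ccccc2)[CH2:5][C:9](=O)[O:2]1`, a lactone with a four-membered ring. The ring runs from C4 to C5, on to C9, on to O2 and back to C4.

What stands at each ring atom? C9 is the carbonyl carbon: it bears an unlabelled oxygen by a double bond, and its two single bonds go to C5 and to the ring oxygen O2. C5 is a methylene group with two hydrogens, placed between C4 and C9. C4 is the one stereocentre of the molecule. It bears a phenyl group and a propyl chain in addition to its ring bonds to O2 and C5. Neither the phenyl group nor the propyl chain has a bond on the list of changes.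

Which bonds are lost? C5-C9 breaks, which parts the methylene carbon from the carbonyl carbon. C4-O2 breaks, which parts the ring oxygen from the carbon with the two substituents. These two bonds lie opposite each other in the ring, so the ring opens into two fragments.

What is new in those fragments? C5-C4 rises to a double bond, and O2-C9 rises to a double bond. The alkene `[CH2:5]=[C:4](CCC)c1ccccc1` has C4 as a stereocentre no longer, and C5 is now its methylene end. The second product, `O=[C:9]=[O:2]`, is carbon dioxide, with C9 doubly bonded to O2 and to the carbonyl oxygen of the reactant.

Barriers from the reactant at its lowest located minimum, in electronic energy, in the gas phase, on geometries optimised at B3LYP-D3(BJ)/def2-SVP. The barrier of this step: 32.3 kcal/mol at B3LYP/def2-SVP; 31.4 kcal/mol at B3LYP-D3(BJ)/def2-SVP; the move, -0.9 kcal/mol. Among the 166 steps of its class computed alike the median move is -0.8 kcal/mol; between -1.3 kcal/mol and -0.5 kcal/mol lie eight of ten: this step lies inside that span. For a next step of this class computed alike: add the class's median to the barrier at B3LYP/def2-SVP and allow for 0.5 kcal/mol: so near the sum came to the barrier at B3LYP-D3(BJ)/def2-SVP in eight of ten or more of these steps. On this step itself 32.3 kcal/mol with the median added gives 31.5 kcal/mol, 0.1 kcal/mol from the 31.4 kcal/mol at B3LYP-D3(BJ)/def2-SVP: within that allowance.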